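Start with what sits on the atoms that react in `N#Cc1cccc([C:3]#[N+:5][O-:9])c1.COC(=O)[C:2]#[C:7]C(F)(F)F>>COC(=O)[c:2]1[o:9][n:5][c:3](-c2cccc(C#N)c2)[c:7]1C(F)(F)F`. As drawn, from left to right, this step is a 1,3-dipolar cycloaddition of a nitrile oxide to an alkyne.

One partner, `N#Cc1cccc([C:3]#[N+:5][O-:9])c1`, is a benzene ring carrying two groups, each with a carbon-nitrogen triple bond. One is a plain cyano group, which stands unchanged on both sides of the drawing. The other, meta to it, is the nitrile oxide: C3 is attached to the ring, C3 is triple-bonded to N5, and N5 holds O9. As drawn, N5 carries a positive charge and O9 a negative one. The reacting carbon therefore has the aryl ring directly on it, while O9 has no neighbour beyond N5.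

The other partner, `COC(=O)[C:2]#[C:7]C(F)(F)F`, is a small molecule built around one carbon-carbon triple bond, C2-C7, with no hydrogen on either alkyne carbon. C2 carries a methyl ester, attached through its carbonyl carbon. C7 carries a trifluoromethyl group. Each alkyne carbon thus bears one group, and the two groups differ.

The labels give the pairing: C3 meets C7, and O9 meets C2. Two bonds form, C3-C7 and O9-C2. The triple bonds C3-N5 and C7-C2 each become bonds of the new ring.

What is new in `COC(=O)[c:2]1[o:9][n:5][c:3](-c2cccc(C#N)c2)[c:7]1C(F)(F)F` is a five-membered ring of O9, N5, C3, C7 and C2, an isoxazole. The ester now stands on C2 next to the ring oxygen, the trifluoromethyl group on C7, and the aryl ring with its cyano group on C3. The charges drawn on N5 and O9 are gone.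

Both barriers are electronic energies in the gas phase, counted from the separated molecules, on geometries from B3LYP-D3(BJ)/def2-SVP. This step's barrier reads 5.5 kcal/mol at B3LYP-D3(BJ)/def2-SVP and 9.4 kcal/mol at ωB97M-V/def2-TZVP, a move by +3.9 kcal/mol. The 107 steps of its class computed alike show +4.4 kcal/mol in the median for that change, eight of ten between +3.4 kcal/mol and +6.1 kcal/mol: this step lies inside that span. A next step of this class computed alike: its barrier at B3LYP-D3(BJ)/def2-SVP plus the class's median, give or take 1.7 kcal/mol, is what to expect at ωB97M-V/def2-TZVP: it held in eight of ten or more of these steps. On this step itself 5.5 kcal/mol with the median added gives 9.9 kcal/mol, 0.5 kcal/mol from the 9.4 kcal/mol at ωB97M-V/def2-TZVP: within that allowance.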